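The bonds to be made and broken come straight from the drawing: `O=[C:4]1[CH2:6][C:8](Cl)=[CH:2][CH2:9][O:3]1>>O=[C:4]=[O:3].Cl[C:8](=[CH2:6])[CH:2]=[CH2:9]`.

The step drawn here, read from left to right, is a retro-hetero-Diels-Alder loss of carbon dioxide from a 3,6-dihydro-2-pyranone to a diene.

On the left stands one molecule, a six-membered ring holding one oxygen and five carbons. C4 is the carbonyl carbon of this cyclic ester, and O3 is the ring oxygen on it. C6 and C9 are methylene carbons, C2 carries one hydrogen, and C8 carries the chlorine. On the right stand two molecules: carbon dioxide, built from C4, O3 and the carbonyl oxygen, and the diene, a chain of C6, C8, C2 and C9. Two bonds break, C6-C4 and C9-O3. No new bond joins two atoms that were apart on the left. C6-C8 rises to a double bond, C2-C9 rises to a double bond, and O3-C4 rises to a double bond. C8-C2 drops to a single bond.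

A single level serves throughout, B3LYP-D3(BJ)/def2-SVP in the gas phase, for geometries and harmonic frequencies too; throughout this class one molecule becomes two; both reaction energies are differences between the separate, relaxed molecules of the two sides, product side less reactant side; free energies are for ideal gases at 298.15 K, each species at 1 atm. This step's reaction energy is 1.6 kcal/mol in electronic energy and -12.3 kcal/mol in free energy: a correction of -13.9 kcal/mol. One molecule ends as two, so vibration has turned into free motion: the entropy term alone comes to -11.2 kcal/mol; the rest of the correction, -2.7 kcal/mol, is zero-point energy and thermal enthalpy. For the 8,144 computed steps of whatever class in which one molecule becomes two, the largest with 24 non-hydrogen atoms, the median of the corrections is -15.1 kcal/mol and four in five fall between -17.1 kcal/mol and -13.3 kcal/mol; for a step whose class is not counted, that gives: electronic reaction energy less 15.1 kcal/mol, margin 2.0 kcal/mol. That margin comes from the steps counted, most of which lose a small molecule, and does not hold for every class: many steps that split a molecule take off about 18 kcal/mol. Narrowed to this class (492 counted steps) the median correction is -14.5 kcal/mol and four in five fall between -15.2 kcal/mol and -13.7 kcal/mol; this step's own correction lies inside that range. The finer rule puts the reaction energy in free energy of a further step of the class at its electronic reaction energy less 14.5 kcal/mol, margin 0.8 kcal/mol, that range's farthest reach from its median; neither margin says how accurate a reaction energy is at this level: each measures the spread of the correction. The coarser rule, worked on this step, gives -13.5 kcal/mol where the calculation has -12.3 kcal/mol: 1.2 kcal/mol apart, inside the coarser rule's margin of 2.0 kcal/mol. By the class's rule the estimate is 1.6 kcal/mol less 14.5 kcal/mol, or -12.9 kcal/mol: a gap of 0.6 kcal/mol to the computed -12.3 kcal/mol, inside that rule's margin of 0.8 kcal/mol; here the class's rule comes nearer.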